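`N#C/[CH:3]=[CH:1]/[CH:9]=[CH2:4].CC[CH:5]=[S:7]`

The ring in which the bonds change holds six atoms, C3, C1, C9 and C4 of the cyano-substituted chain and C5 and S7 of the thiocarbonyl partner, in the reaction `N#C/[CH:3]=[CH:1]/[CH:9]=[CH2:4].CC[CH:5]=[S:7]>>CC[C@H:5]1[C@H:3](C#N)[CH:1]=[CH:9][CH2:4][S:7]1`. The step drawn here, read from left to right, is a hetero-Diels-Alder reaction of a diene with a thiocarbonyl compound. Two bonds form, C3-C5 and C4-S7. C5-S7 drops to a single bond, as do C3-C1 and C9-C4, and C1-C9 rises to a double bond. The cyano group stands on C3 and the ethyl group on C5, so the product carries them on neighbouring ring carbons. The transition state here is exo, with the ethyl group as reference group. How high is this saddle point above the starting molecules? And how far does that figure move from one kind of energy to the next?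

Throughout, unless the sentence names something else, read every energy as electronic energy at ωB97M-V/def2-TZVP on geometries from B3LYP-D3(BJ)/def2-SVP in the gas phase and every barrier as measured from the separated molecules. The bare electronic energy gives the step a barrier of 9.9 kcal/mol in electronic energy above the separated molecules at ωB97M-V/def2-TZVP//B3LYP-D3(BJ)/def2-SVP in the gas phase. Zero-point energy comes next, and the step then has a barrier of 11.6 kcal/mol in electronic energy with zero-point energy above the separated molecules at ωB97M-V/def2-TZVP//B3LYP-D3(BJ)/def2-SVP in the gas phase. Enthalpy brings a barrier of 10.8 kcal/mol in enthalpy above the separated molecules at ωB97M-V/def2-TZVP//B3LYP-D3(BJ)/def2-SVP in the gas phase. At B3LYP-D3(BJ)/def2-SVP in the gas phase, enthalpy in place of electronic energy moves the barrier, counted from the separated molecules, by 0.9 kcal/mol: the two values count as about the same. Free energy with harmonic vibrations brings a barrier of 24.8 kcal/mol in free energy (harmonic, 1 atm) above the separated molecules at ωB97M-V/def2-TZVP//B3LYP-D3(BJ)/def2-SVP in the gas phase. At B3LYP-D3(BJ)/def2-SVP in the gas phase, free energy (harmonic, 1 atm) in place of electronic energy raises the barrier, counted from the separated molecules, by 14.9 kcal/mol. The next treatment places the entropy of each vibration between that of a harmonic oscillator and that of a free rotor, closer to the rotor the softer the vibration, while the remaining vibrational terms stay harmonic. That treatment gives a barrier of 25.1 kcal/mol in free energy (low modes after Grimme, 1 atm) above the separated molecules at ωB97M-V/def2-TZVP//B3LYP-D3(BJ)/def2-SVP in the gas phase. For the molar standard state, the harmonic treatment gives a barrier of 22.9 kcal/mol in free energy (harmonic, 1 M) above the separated molecules at ωB97M-V/def2-TZVP//B3LYP-D3(BJ)/def2-SVP in the gas phase, and the treatment of low modes gives a barrier of 23.2 kcal/mol in free energy (low modes after Grimme, 1 M) above the separated molecules at ωB97M-V/def2-TZVP//B3LYP-D3(BJ)/def2-SVP in the gas phase.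

The step closes with a reaction energy that comes to -36.4 kcal/mol in electronic energy between the minima at the two ends of the path at ωB97M-V/def2-TZVP//B3LYP-D3(BJ)/def2-SVP in the gas phase. The same minima have a reaction energy that comes to -30.2 kcal/mol in electronic energy between the minima at the two ends of the path at B3LYP-D3(BJ)/def2-SVP in the gas phase.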